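In `C[B:8](C)[CH2:3]/[CH:1]=[CH:4]/c1ccoc1>>C[B:8](C)[C@@H:4](c1ccoc1)[CH:1]=[CH2:3]`, the bond to be made is B8-C4 and the bond to be broken is B8-C3. The step drawn here, read from left to right, is a 1,3-borotropic shift of an allylboron compound.

The reactant, `C[B:8](C)[CH2:3]/[CH:1]=[CH:4]/c1ccoc1`, is a neutral molecule with no formal charge on any atom. Its boron atom B8 carries three carbon substituents: two methyl groups and the methylene carbon C3. No fourth group stands on B8 as drawn. C3 is joined to C1, and C1 is joined to C4 by the double bond of the chain. That double bond is drawn trans, with C3 and the ring on opposite sides of it. C1 and C4 each carry one hydrogen. C4 also carries a furan ring, attached through a ring carbon that is not bonded to the ring oxygen.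

The three carbons C3, C1 and C4 form the chain across which the bonding changes. As B8-C4 forms and B8-C3 breaks, the C3-C1 bond rises to a double bond and the C1-C4 bond drops to a single bond. The two methyl groups and the furan ring keep all their bonds, and no bond to hydrogen is made or broken.

In the product, `[CH2:3]=[CH:1][C@@H:4]([B:8](C)C)c1ccoc1`, C3 is the methylene end of a terminal vinyl group. C4 now bears boron, the ring, C1 and one hydrogen, four different groups, and is a stereocentre drawn in one configuration.

Barriers from the reactant at its lowest located minimum, in electronic energy, in the gas phase, on geometries optimised at B3LYP-D3(BJ)/def2-SVP. From B3LYP-D3(BJ)/def2-SVP to ωB97M-V/def2-TZVP this step's barrier goes from 17.3 kcal/mol to 14.6 kcal/mol: by -2.7 kcal/mol. The 131 steps of its class computed alike show -1.6 kcal/mol in the median for that change, eight of ten between -2.9 kcal/mol and -0.5 kcal/mol: this step lies inside that span. A next step of this class computed alike: its barrier at B3LYP-D3(BJ)/def2-SVP plus the class's median, give or take 1.3 kcal/mol, is what to expect at ωB97M-V/def2-TZVP: it held in eight of ten or more of these steps. For this step too the sum came within the allowance: 15.7 kcal/mol, 1.1 kcal/mol from its barrier at ωB97M-V/def2-TZVP; without the median added the miss is 2.7 kcal/mol; this step is one of the 131 steps counted.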